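Student: When this nitrone and this alkyne join, which bonds change, and how high is the barrier?

Tutor: Let us take it patiently, starting at the reactant end of the path with the structures themselves. Here is the reaction: `C[C:1]1=[N+:7]([O-:5])CCC1.C1COC([C:8]#[CH:4])O1>>C[C@:1]12CCC[N:7]1[O:5][C:8](C1OCCO1)=[CH:4]2`. As drawn, from left to right, this step is a 1,3-dipolar cycloaddition of a nitrone to an alkyne.

The first partner, `C[C:1]1=[N+:7]([O-:5])CCC1`, is a ring of five atoms that holds C1 and N7, joined by a double bond. C1 carries a methyl group and N7 carries O5; the drawing puts a positive formal charge on N7 and a negative one on O5. The second partner, `[CH:4]#[C:8]C1OCCO1`, has a terminal triple bond between C4 and C8. C4 carries a hydrogen, and C8 is joined to the carbon that sits between the two oxygens of another five-membered ring.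

Now read the right-hand side, `C[C@@:1]12[CH:4]=[C:8](C3OCCO3)[O:5][N:7]1CCC2`. There C1 is bonded to C4 and O5 is bonded to C8, so two bonds form: C1-C4 and O5-C8. A new ring of five atoms closes through C1, C4, C8, O5 and N7. C1-N7 drops to a single bond, and C1 now bears the methyl group, a ring carbon, N7 and C4. C4-C8, a triple bond on the left, is drawn as a double bond on the right.

Two conventions hold for all that comes. The level is B3LYP-D3(BJ)/def2-SVP in the gas phase, the energies are given in electronic energy and a barrier is counted from the complex of the two partners, unless something else is named. Also, by bond order is meant the Wiberg bond order in the IAO basis.

Where on the path does the transition state lie? 41% of the stretch of the path in which the bonds change lies before the transition state. The atoms to look at there are C1 and C4, and O5 and C8: 41% of the way along the stretch of the path in which the bonds change, the electronic energy at B3LYP-D3(BJ)/def2-SVP in the gas phase lies 18.6 kcal/mol above the complex of the two partners; C1-C4 measures 2.19 Å (bond order 0.33), O5-C8 measures 2.08 Å (0.32).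

How high is the barrier? The calculation gives an 18.6 kcal/mol barrier in electronic energy above the complex of the two partners at B3LYP-D3(BJ)/def2-SVP in the gas phase. Beside it stands a 20.1 kcal/mol barrier in electronic energy above the complex of the two partners at ωB97M-V/def2-TZVP//B3LYP-D3(BJ)/def2-SVP in the gas phase.

How far have the two forming bonds come at the transition state? The two forming bonds have made 32% of their change in bond order at the transition state, on average: by that measure (under 40% early, over 60% late) it is early; where it lies on the way, in per cent of the stretch, is another measure. As for the route as a whole, the path has a single stage.

Now look at C1-C4 and O5-C8 once more: 73% of the way along the stretch of the path in which the bonds change, the electronic energy at B3LYP-D3(BJ)/def2-SVP in the gas phase lies 0.2 kcal/mol above the complex of the two partners; C1-C4 measures 1.81 Å (bond order 0.78), O5-C8 measures 1.72 Å (0.74). At that point, the point at 73% of that stretch is not the path's end: its energy stands 38.1 kcal/mol above the minimum at the product end of the path. The step comes with a reaction energy that comes to -37.9 kcal/mol in electronic energy between the minima at the two ends of the path at B3LYP-D3(BJ)/def2-SVP in the gas phase.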